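Start at the reactant end, with every bond as drawn: `C[C:1]#[CH:5].c1coc(O[BH:4]Oc2ccco2)c1>>C[C:1](=[CH2:5])[B:4](Oc1ccco1)Oc1ccco1`. The step drawn here, read from left to right, is a hydroboration of an alkyne by a free monomeric borane, boron and hydrogen adding to one side over four centres.

As a synthetic chemist I read the left side atom by atom. The alkyne has a methyl group on C1, and C5 is the terminal carbon, with its own hydrogen. C1-C5 is the triple bond. The borane has boron, B4, carrying H4 and two oxygens, and each oxygen carries a furan ring. Now the right side. B4 sits on C1, the carbon with the methyl group, and the former H4 sits on C5, beside the hydrogen that was already there. C1-C5 is drawn as a double bond there. So C1-B4 and C5-H4 are the two bonds that form, and B4-H4 is the one that breaks. Four atoms take part: C1, C5, B4 and H4. The methyl group and the two furan rings are carried through unchanged in the drawing.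

That drawing leaves the practical matters open, and the path has to settle them. Two conventions come with the numbers. The setting, unless another is named: electronic energy, B3LYP-D3(BJ)/def2-SVP, the gas phase, with a barrier measured from the complex of the two partners. By bond order is meant the Wiberg bond order in the IAO basis.

The atoms to watch are C1 and B4, then C5 and H4. In the calculation, 24% into the stretch of the path in which the bonds change, the electronic energy at B3LYP-D3(BJ)/def2-SVP in the gas phase stands at 18.8 kcal/mol above the complex of the two partners; C1-B4 is 2.04 Å long (bond order 0.30), C5-H4 is 2.11 Å long (0.02), B4-H4 is 1.21 Å long (0.88).

Where does the transition state lie? The transition state is reached at 48% of the stretch of the path in which the bonds change. How far have the bonds come by that point? The three forming and breaking bonds have made 36% of their change in bond order at the transition state, on average: by that measure (under 40% early, over 60% late) it is early; where it lies on the way, in per cent of the stretch, is another measure. And at the transition state, how does C1-B4 stand against the other two? C1-B4 is further along than C5-H4 at the transition state, and C1-B4 is further along than B4-H4 at the transition state.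

How high is the pass? The calculation gives a barrier that comes to 26.5 kcal/mol in electronic energy above the complex of the two partners at B3LYP-D3(BJ)/def2-SVP in the gas phase. Beside it stands a barrier that comes to 27.3 kcal/mol in electronic energy above the complex of the two partners at ωB97M-V/def2-TZVP//B3LYP-D3(BJ)/def2-SVP in the gas phase.

Do the bonds change together or one after the other? Along the path C1-B4 changes before C5-H4, and along the path C1-B4 changes before B4-H4. Along the path the bonds change in one stage. At what point of the stretch has each of the three bonds made half of its change? C1-B4 has made half of its change by 42% of the stretch of the path in which the bonds change; C5-H4 has made half of its change by 62% of that stretch; B4-H4 has made half of its change by 58% of that stretch.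

Now look at B4-H4, the bond that breaks, and at C5-H4, the bond that forms. 98% into the stretch of the path in which the bonds change, the electronic energy at B3LYP-D3(BJ)/def2-SVP in the gas phase stands at 11.4 kcal/mol below the complex of the two partners; C1-B4 is 1.52 Å long (bond order 0.93), C5-H4 is 1.11 Å long (0.89), B4-H4 is 2.00 Å long (0.05). The point at 98% of that stretch is not the path's end: its energy stands 30.6 kcal/mol above the minimum at the product end of the path. The step has a -42.0 kcal/mol reaction energy in electronic energy between the minima at the two ends of the path at B3LYP-D3(BJ)/def2-SVP in the gas phase.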